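`C=C/[CH:9]=[CH:8]\[CH:6]=[CH:7]/[CH2:3]c1ccc(F)cc1>>C=C[CH2:9]/[CH:8]=[CH:6]\[CH:7]=[CH:3]\c1ccc(F)cc1`

`C=C/[CH:9]=[CH:8]\[CH:6]=[CH:7]/[CH2:3]OC(C)(C)C>>C=C[CH2:9]/[CH:8]=[CH:6]\[CH:7]=[CH:3]\OC(C)(C)C`

The two reactions drawn here belong to one class: read from left to right, each is a [1,5]-sigmatropic hydrogen shift.

The 4-fluorophenyl member and the tert-butoxy member differ in one group, the one on C3. The 4-fluorophenyl member has a benzene ring bonded to C3 through a ring carbon, with fluorine on the ring position opposite that link. The tert-butoxy member has an oxygen on C3, and that oxygen bears a carbon with three methyl groups. The rest of each reactant is the same open chain of seven carbons with three double bonds: a vinyl end attached to C9, then C8-C9, then C7-C6, with the single bond C6-C8 linking those two. C3 is a saturated carbon joined to C7, and it carries two hydrogens, one of them H3. In both reactions H3-C3 breaks and H3-C9 forms. C3-C7 rises to a double bond and C6-C8 rises to a double bond, while C7-C6 drops to a single bond and C8-C9 drops to a single bond. The changed group stands directly on a reacting atom: C3, the carbon that loses H3. In each product, C9 is a saturated carbon bearing the vinyl end, and the new pair of double bonds runs out to the changed group on C3.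

The zero of both barriers is the reactant at its lowest located minimum; no lower barrier is named where the two lie within 1.0 kcal/mol; both levels are asked on one set of geometries, optimised at B3LYP-D3(BJ)/def2-SVP; electronic energy and the gas phase hold for every barrier here.

The 4-fluorophenyl member's barrier stands at 35.9 kcal/mol and the tert-butoxy member's at 33.3 kcal/mol at B3LYP-D3(BJ)/def2-SVP; the tert-butoxy member's is the lower by 2.6 kcal/mol.

At B3LYP-D3(BJ)/def2-TZVP the barrier is 37.5 kcal/mol for the 4-fluorophenyl member and 34.8 kcal/mol for the tert-butoxy member; the tert-butoxy member's is the lower by 2.7 kcal/mol.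

The barriers move by +1.6 kcal/mol for the 4-fluorophenyl member and by +1.5 kcal/mol for the tert-butoxy member between B3LYP-D3(BJ)/def2-SVP and B3LYP-D3(BJ)/def2-TZVP; the gap between the two, counted as the tert-butoxy member's barrier less the 4-fluorophenyl member's, changes from -2.6 kcal/mol to -2.7 kcal/mol, by 0.1 kcal/mol.

Across 146 counted pairs of 105 reactions in this class, by size, the median move is 1.5 kcal/mol for a barrier and 0.2 kcal/mol for a gap, and eight gaps of ten move by 0.4 kcal/mol or less; counted over the 58 pairs whose gap is called at B3LYP-D3(BJ)/def2-SVP: the same order at B3LYP-D3(BJ)/def2-TZVP in 51, the other order in none, too close to call in 7; the count holds this pair too.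

As for a further pair of this class, take the gap at B3LYP-D3(BJ)/def2-SVP as the estimate of the gap at B3LYP-D3(BJ)/def2-TZVP, usually to within 0.4 kcal/mol; a barrier by itself moves by 1.5 kcal/mol in the median, at least twice as far as a gap (0.2 kcal/mol); these numbers leave aside how near either level comes to the truth.

For this pair the gap's move is 0.1 kcal/mol: within the 0.4 kcal/mol of eight in ten; and the order stands: the lower barrier is the tert-butoxy member's at B3LYP-D3(BJ)/def2-SVP and at B3LYP-D3(BJ)/def2-TZVP.

How often such an estimate holds was counted on some computed cases of the class; for further cases it may hold less often.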